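`CC(=O)c1ccc([C:6]2=[C:2](Cl)[C:9](=[O:5])[C:3](=[O:10])[O:1]2)cc1>>CC(=O)c1ccc([C:6]([C:2](Cl)=[C:9]=[O:5])=[O:1])cc1.[C-:3]#[O+:10]`

`COC[C:6]1=[C:2](Cl)[C:9](=[O:5])[C:3](=[O:10])[O:1]1>>COC[C:6]([C:2](Cl)=[C:9]=[O:5])=[O:1].[C-:3]#[O+:10]`

The pair shown is made of two reactions of a single class: each time, from left to right as drawn, a loss of carbon monoxide from a furan-2,3-dione to an alpha-oxoketene.

One group separates the two drawings: the 4-acetylphenyl member carries a 4-acetylphenyl group on C6, and the methoxymethyl member carries a methoxymethyl group there. On the left-hand side of each reaction stands a single molecule, a five-membered ring of one oxygen and four carbons. Its atoms are O1, C3, C9, C2 and C6; C3 carries O10 as a carbonyl oxygen, C9 carries O5 in the same way, and C2 carries the chlorine. On the right-hand side stand two molecules: an open chain and carbon monoxide. The ring is gone, and the same changes apply to both members. O1-C3 breaks and C3-C9 breaks, and C3 and O10 make up the carbon monoxide, with C3-O10 drawn as a triple bond. In the open chain, O1-C6 rises to a double bond, so O1 is a ketone oxygen on C6. C2-C6 drops to a single bond. C9-C2 rises to a double bond, which gives the ketene unit of C2, C9 and O5. The changed group sits on C6 on both sides: a ring carbon on the left-hand side, the ketone carbon on the right-hand side. C6 is itself an atom whose bonds change, and it stands next to O1, the atom that loses its bond to C3.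

The reaction energies compared are electronic ones, for the gas phase; reactants and products keep the structures optimised at B3LYP-D3(BJ)/def2-SVP, at whichever level their energy is computed; either member's reaction energy is a difference between the separate, relaxed molecules of the two sides: right-hand side less left-hand side; lower means more negative or less positive, and a lower member is named only where the two differ by more than 1.0 kcal/mol.

At M06-2X/def2-TZVP the 4-acetylphenyl member shows a reaction energy of 21.5 kcal/mol, the methoxymethyl member one of 14.8 kcal/mol: the methoxymethyl member is lower in reaction energy by 6.7 kcal/mol.

At ωB97M-V/def2-TZVP, 20.1 kcal/mol is computed as the reaction energy of the 4-acetylphenyl member, 13.9 kcal/mol as that of the methoxymethyl member: the methoxymethyl member is lower in reaction energy by 6.2 kcal/mol.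

The difference, the methoxymethyl member's reaction energy less the 4-acetylphenyl member's, is itself a reaction energy: that of a formal exchange, the methoxymethyl member's reaction run forwards and the 4-acetylphenyl member's run backwards.

The step from M06-2X/def2-TZVP to ωB97M-V/def2-TZVP changes the reaction energy of the 4-acetylphenyl member by -1.4 kcal/mol and that of the methoxymethyl member by -0.9 kcal/mol; the difference was -6.7 kcal/mol and becomes -6.2 kcal/mol: a change of 0.5 kcal/mol.

For 391 counted pairs from 284 reactions of the class, this change of level shifts a reaction energy by 0.7 kcal/mol and the difference within a pair by 0.2 kcal/mol, median sizes; in eight pairs out of ten the difference changes by at most 0.8 kcal/mol; of 229 pairs with a lower member at M06-2X/def2-TZVP, that member is still the lower at ωB97M-V/def2-TZVP in 212, the other one in none, and the call is too close in 17; this pair was itself counted for the class.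

Looking ahead to the next pair of this class, the difference at ωB97M-V/def2-TZVP can be put equal to the one at M06-2X/def2-TZVP, a rule that is off by 0.8 kcal/mol or less eight times out of ten; the lower member stays the lower in 212 of 229 pairs that can be ranked; single reaction energies are shifted at least twice as much, 0.7 kcal/mol against 0.2 kcal/mol in the median; what is measured is the change of level, not the error of either level.

In this pair the difference changes by 0.5 kcal/mol, within the rule's 0.8 kcal/mol; and the methoxymethyl member keeps the lower reaction energy from M06-2X/def2-TZVP to ωB97M-V/def2-TZVP.

How often such an estimate holds was counted on some computed cases of the class; for further cases it may hold less often.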